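`C[Si](C)(C)[C:1](/[CH:5]=[CH:7]\[CH:6]=[CH2:8])=[O:2]`

Two things sit on C1: the trimethylsilyl group and the carbonyl oxygen O2. C5 stands next to C1, the chain runs on through C7 to C6, and C8 closes it as a methylene end. So O2 and C8 are the two ends of one conjugated run. I draw `[CH2:8]=[CH:6]/[CH:7]=[CH:5]\[C:1](=[O:2])[Si](C)(C)C` and then `C[Si](C)(C)[C:1]1=[CH:5][CH:7]=[CH:6][CH2:8][O:2]1`. The product has a six-membered ring. C8-O2 forms. C1-O2 drops to a single bond and C5-C1 rises to a double bond. C7-C5 drops to a single bond and C6-C7 rises to a double bond. C8-C6 drops to a single bond.

As drawn, from left to right, this step is a 6 pi electrocyclic ring closure.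

What should this closure cost, and what should it release? I start with a forecaster who saw only the structures. The forecaster reasoned that silicon would sit poorly on a carbonyl carbon and comfortably on a vinyl carbon. It expected that change to favour the closed ring over the open form. The forecaster judged that trading the carbonyl double bond for a carbon-oxygen single bond and a new carbon-carbon double bond would be roughly even. The forecaster expected the ring itself to cost little. The forecaster concluded that the closure would be downhill. For the climb, the forecaster reasoned that the oxygen end would be a good nucleophilic partner. It expected a barrier somewhat below that of the all-carbon analog. The forecaster thought that the silyl group would not hinder the forming bond much.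

Time for energies. What follows is electronic energy at ωB97M-V/def2-TZVP on geometries from B3LYP-D3(BJ)/def2-SVP in the gas phase wherever nothing else is named, with each barrier counted from the minimum at the reactant end of the path.

Reaching the saddle point costs a barrier of 11.8 kcal/mol in electronic energy above the minimum at the reactant end of the path at ωB97M-V/def2-TZVP//B3LYP-D3(BJ)/def2-SVP in the gas phase. The blind forecast of 22.0 kcal/mol for the barrier in electronic energy above the minimum at the reactant end of the path at ωB97M-V/def2-TZVP//B3LYP-D3(BJ)/def2-SVP in the gas phase lies 10.2 kcal/mol over the calculated value.

The closure as a whole comes with a -13.5 kcal/mol reaction energy in electronic energy between the minima at the two ends of the path at ωB97M-V/def2-TZVP//B3LYP-D3(BJ)/def2-SVP in the gas phase. The blind forecast of -4.0 kcal/mol for the reaction energy in electronic energy between the minima at the two ends of the path at ωB97M-V/def2-TZVP//B3LYP-D3(BJ)/def2-SVP in the gas phase lies 9.5 kcal/mol over the calculated value.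

Now I change the kind of energy and keep the saddle point. With vibrations at their zero point, I write down a barrier of 11.6 kcal/mol in electronic energy with zero-point energy above the minimum at the reactant end of the path at ωB97M-V/def2-TZVP//B3LYP-D3(BJ)/def2-SVP in the gas phase.

One more kind of energy comes next. The enthalpy of activation is the heat content of the saddle point minus that of the starting minimum, with zero-point and thermal energy counted in. The calculation has a barrier of 10.8 kcal/mol in enthalpy above the minimum at the reactant end of the path at ωB97M-V/def2-TZVP//B3LYP-D3(BJ)/def2-SVP in the gas phase.

On to free energy, and I note a barrier of 13.2 kcal/mol in free energy (harmonic, 1 atm) above the minimum at the reactant end of the path at ωB97M-V/def2-TZVP//B3LYP-D3(BJ)/def2-SVP in the gas phase. Treating the low modes differently gives a barrier of 12.7 kcal/mol in free energy (low modes after Grimme, 1 atm) above the minimum at the reactant end of the path at ωB97M-V/def2-TZVP//B3LYP-D3(BJ)/def2-SVP in the gas phase. Then the standard state. For the harmonic treatment I get a barrier of 13.2 kcal/mol in free energy (harmonic, 1 M) above the minimum at the reactant end of the path at ωB97M-V/def2-TZVP//B3LYP-D3(BJ)/def2-SVP in the gas phase. For the low-mode treatment I get a barrier of 12.7 kcal/mol in free energy (low modes after Grimme, 1 M) above the minimum at the reactant end of the path at ωB97M-V/def2-TZVP//B3LYP-D3(BJ)/def2-SVP in the gas phase.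

Now I keep the geometries and swap the method. Keeping the structures of the saddle point and of the minima on both sides as B3LYP-D3(BJ)/def2-SVP gave them, the barrier in electronic energy above the minimum at the reactant end of the path in the gas phase is 11.7 kcal/mol at B3LYP-D3(BJ)/def2-SVP, 12.5 kcal/mol at B3LYP/6-31G(d), 10.3 kcal/mol at PBE0-D3(BJ)/def2-SVP, 13.0 kcal/mol at ωB97X-D/def2-TZVP and 11.8 kcal/mol at ωB97M-V/def2-TZVP.

I check each against the geometry's own level, one at a time. In electronic energy in the gas phase, the change from B3LYP-D3(BJ)/def2-SVP to B3LYP/6-31G(d)//B3LYP-D3(BJ)/def2-SVP moves the barrier, counted from the minimum at the reactant end of the path, by 0.8 kcal/mol, which counts as about the same. In electronic energy in the gas phase, the change from B3LYP-D3(BJ)/def2-SVP to PBE0-D3(BJ)/def2-SVP//B3LYP-D3(BJ)/def2-SVP lowers the barrier, counted from the minimum at the reactant end of the path, by 1.4 kcal/mol. In electronic energy in the gas phase, the change from B3LYP-D3(BJ)/def2-SVP to ωB97X-D/def2-TZVP//B3LYP-D3(BJ)/def2-SVP raises the barrier, counted from the minimum at the reactant end of the path, by 1.3 kcal/mol.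

Solvent comes last. Going from the gas phase to a conductor-like polarizable continuum model of acetonitrile at B3LYP-D3(BJ)/def2-SVP, in electronic energy, moves the barrier, counted from the minimum at the reactant end of the path, by 0.6 kcal/mol, which counts as about the same. Going from the gas phase to the SMD (solvation model based on density) continuum model of acetonitrile at B3LYP-D3(BJ)/def2-SVP, in electronic energy, moves the barrier, counted from the minimum at the reactant end of the path, by 0.2 kcal/mol, which counts as about the same.

Then a second solvent. Going from the gas phase to a conductor-like polarizable continuum model of toluene at B3LYP-D3(BJ)/def2-SVP, in electronic energy, moves the barrier, counted from the minimum at the reactant end of the path, by 0.3 kcal/mol, which counts as about the same. Going from the gas phase to the SMD (solvation model based on density) continuum model of toluene at B3LYP-D3(BJ)/def2-SVP, in electronic energy, moves the barrier, counted from the minimum at the reactant end of the path, by 0.3 kcal/mol, which counts as about the same.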